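`N#C[C@H:8]1[CH2:4][C:3](C(F)(F)F)=[N:7]1`

Let us start with the four-membered ring on the board: a cyano group sits on C8, a trifluoromethyl group sits on C3, and C4, a methylene carbon, stands between them. C8 also carries one hydrogen. N7 completes the ring, joined to C8 by a single bond and to C3 by a double bond. We write the step as drawn: `N#C[C@H:8]1[CH2:4][C:3](C(F)(F)F)=[N:7]1>>N#C/[CH:8]=[N:7]\[C:3](C(F)(F)F)=[CH2:4]`. Reading from left to right, C4-C8 breaks. C3-N7 drops to a single bond. C4-C3 rises to a double bond, and N7-C8 rises to a double bond. In the open chain, C8 keeps its cyano group, C3 keeps its trifluoromethyl group, and C4 is a methylene end. The step drawn here, read from left to right, is a four-electron ring opening of a 1-azetine.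

What do we write down as the height of this step? Which kind of energy do we take, and from which zero do we count? How far does the number move when the kind of energy changes, and how far when the level changes?

We need a convention for our starting entry. Unless something else is named, an energy here is an electronic energy at ωB97M-V/def2-TZVP on geometries from B3LYP-D3(BJ)/def2-SVP in the gas phase, and a barrier is counted from the reactant at its lowest located minimum. On that convention, the calculation gives this step a 40.2 kcal/mol barrier in electronic energy above the reactant at its lowest located minimum at ωB97M-V/def2-TZVP//B3LYP-D3(BJ)/def2-SVP in the gas phase.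

Now we walk through the kinds of energy for this one saddle point. Our next entry on the board is a 38.4 kcal/mol barrier in electronic energy with zero-point energy above the reactant at its lowest located minimum at ωB97M-V/def2-TZVP//B3LYP-D3(BJ)/def2-SVP in the gas phase. Beside it we write a 38.3 kcal/mol barrier in enthalpy above the reactant at its lowest located minimum at ωB97M-V/def2-TZVP//B3LYP-D3(BJ)/def2-SVP in the gas phase.

The free energy of activation is the difference in Gibbs free energy between the saddle point and the reactant, the quantity that enters the rate of the step. For our saddle point we have a 37.8 kcal/mol barrier in free energy (harmonic, 1 atm) above the reactant at its lowest located minimum at ωB97M-V/def2-TZVP//B3LYP-D3(BJ)/def2-SVP in the gas phase. Seen as a shift, going from electronic energy to free energy (harmonic, 1 atm) at B3LYP-D3(BJ)/def2-SVP in the gas phase lowers the barrier, counted from the reactant at its lowest located minimum, by 2.4 kcal/mol. The treatment of the low modes brings us to a 38.2 kcal/mol barrier in free energy (low modes after Grimme, 1 atm) above the reactant at its lowest located minimum at ωB97M-V/def2-TZVP//B3LYP-D3(BJ)/def2-SVP in the gas phase. As a shift, going from electronic energy to free energy (low modes after Grimme, 1 atm) at B3LYP-D3(BJ)/def2-SVP in the gas phase lowers the barrier, counted from the reactant at its lowest located minimum, by 2.0 kcal/mol. The standard state is the last item in this column, and the harmonic entry there is a 37.8 kcal/mol barrier in free energy (harmonic, 1 M) above the reactant at its lowest located minimum at ωB97M-V/def2-TZVP//B3LYP-D3(BJ)/def2-SVP in the gas phase. Its partner on the board is a 38.2 kcal/mol barrier in free energy (low modes after Grimme, 1 M) above the reactant at its lowest located minimum at ωB97M-V/def2-TZVP//B3LYP-D3(BJ)/def2-SVP in the gas phase.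

Now the level of theory. What does each level make of this saddle point? On the geometries optimised at B3LYP-D3(BJ)/def2-SVP, the saddle point's and those of the minima on both sides, the barrier in electronic energy above the reactant at its lowest located minimum in the gas phase comes to 35.6 kcal/mol at B3LYP-D3(BJ)/def2-SVP, 40.1 kcal/mol at M06-2X/6-311+G(d,p), 40.5 kcal/mol at M06-2X/6-31G(d), 39.1 kcal/mol at PBE0-D3(BJ)/def2-SVP and 40.2 kcal/mol at ωB97M-V/def2-TZVP. We take the shifts one at a time. For the first, in electronic energy in the gas phase, the change from B3LYP-D3(BJ)/def2-SVP to PBE0-D3(BJ)/def2-SVP//B3LYP-D3(BJ)/def2-SVP raises the barrier, counted from the reactant at its lowest located minimum, by 3.5 kcal/mol. For the second, in electronic energy in the gas phase, the change from B3LYP-D3(BJ)/def2-SVP to M06-2X/6-311+G(d,p)//B3LYP-D3(BJ)/def2-SVP raises the barrier, counted from the reactant at its lowest located minimum, by 4.5 kcal/mol. For the third, in electronic energy in the gas phase, the change from B3LYP-D3(BJ)/def2-SVP to M06-2X/6-31G(d)//B3LYP-D3(BJ)/def2-SVP raises the barrier, counted from the reactant at its lowest located minimum, by 4.9 kcal/mol.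

Where does the step lead? The step shows a reaction energy of -7.4 kcal/mol in electronic energy between the minima at the two ends of the path at B3LYP-D3(BJ)/def2-SVP in the gas phase. The step has a reaction energy of -1.9 kcal/mol in electronic energy between the minima at the two ends of the path at ωB97M-V/def2-TZVP//B3LYP-D3(BJ)/def2-SVP in the gas phase.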